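What could the forecaster see, and what not? It had the structures and the bonds that change, along with the level, the medium and the question asked; it had no number of the calculation. The step is `C[C:5](C)=[N+:9]=[N-:3].CCC/[CH:6]=[CH:7]\C>>CCC[C@H:6]1[C:5](C)(C)[N:9]=[N:3][C@H:7]1C`. The step drawn here, read from left to right, is a 1,3-dipolar cycloaddition of a diazo compound to an alkene. Partner A is `C[C:5](C)=[N+:9]=[N-:3]`, which bears N3, C5 and N9, and partner B is `C/[CH:7]=[CH:6]\CCC`, which bears C6 and C7.

What do the drawn structures settle? C5 carries two methyl groups and is double-bonded to N9, and N9 is double-bonded to the terminal N3. C6 carries a propyl group, C7 carries a methyl group, and the two share a double bond. C5-C6 forms, and N3-C7 forms, so a five-membered ring closes through C5, N9, N3, C7 and C6. C5-N9 drops to a single bond. C6-C7 drops to a single bond.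

What did the forecaster build on that? The forecaster reasoned that the carbon end of partner A should bond more readily than the nitrogen end, which should put C5-C6 ahead. The forecaster expected the two methyl groups on C5 and the propyl group on C6 to keep that distance long. The forecaster thought that the unsubstituted N3 would let N3-C7 trail only a little. It reasoned that an alkene with no activating group and the two methyl groups on C5 would slow the approach, which should push the barrier up. The forecaster judged that the stretched partial bonds and that barrier pointed to a central transition state.

How long are the two forming bonds? The calculation locates a saddle point with a single imaginary frequency of 435i cm-1. The optimised structure has C5-C6 measuring 2.30 Å at the transition state. The forecast of 2.20 Å for C5-C6 turned out 0.10 Å too short, which counts as a hit. On the nitrogen side it has N3-C7 measuring 2.24 Å. The forecast of 2.40 Å for N3-C7 turned out 0.16 Å too long. The product has C5-C6 measuring 1.55 Å at the product end of the path and N3-C7 measuring 1.49 Å.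

The next questions need bond orders and charges, and charges are IAO charges and bond orders are Wiberg bond orders in the IAO basis, at B3LYP-D3(BJ)/def2-SVP.

How far have the bonds come? The calculation has a bond order of 0.33 for C5-C6 at the transition state and a bond order of 0.30 for N3-C7. Among the bonds present from the start, the same structure has a bond order of 1.25 for C5-N9, a bond order of 1.56 for C6-C7 and a bond order of 2.25 for N9-N3. C5-C6 stands at 34% of its change in bond order, and N3-C7 stands at 31% of its change in bond order. The two forming bonds have made 33% of their change in bond order on average. The blind forecast that the transition state would be central does not hold: the saddle point is early.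

How does the path run? The path has a single stage, and along the path C5-C6 and N3-C7 change together. Of the stretching of the two forming bonds in the imaginary mode, C5-C6 makes up 56%.

Does charge pass between the partners? Partner A has given up 0.07 e of charge at the transition state, and partner B has taken up 0.07 e of charge at the transition state. For the carbon end of partner A the calculation sets C5 with a charge of -0.06 e at the reactant end of the path beside C5 with a charge of 0.03 e at the transition state. For the nitrogen end it sets N3 with a charge of -0.18 e at the reactant end of the path beside N3 with a charge of -0.12 e at the transition state.

Which pair of frontier orbitals lies closer in energy? The gap from the HOMO of partner B to the LUMO of partner A at B3LYP-D3(BJ)/def2-SVP, 5.5 eV, is smaller than the gap from the HOMO of partner A to the LUMO of partner B at B3LYP-D3(BJ)/def2-SVP, 6.0 eV.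

What does it cost to reach this geometry? What follows is electronic energy with zero-point energy at M06-2X/def2-TZVP on geometries from B3LYP-D3(BJ)/def2-SVP in the gas phase, with each barrier counted from the complex of the two partners, wherever nothing else is named. The electronic distortion energy of partner A at B3LYP-D3(BJ)/def2-SVP in the gas phase, 18.9 kcal/mol, is larger than that of partner B, 8.3 kcal/mol. Against that distortion stands an electronic interaction energy of -15.9 kcal/mol between the two distorted partners at the transition state at B3LYP-D3(BJ)/def2-SVP in the gas phase.

How do the two ends of the path compare? The step has a reaction energy of -30.7 kcal/mol between the minima at the two ends of the path, in electronic energy with zero-point energy at M06-2X/def2-TZVP//B3LYP-D3(BJ)/def2-SVP in the gas phase.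

How high is the barrier? One figure from the calculation is a barrier of 11.4 kcal/mol above the separated molecules, in electronic energy at B3LYP-D3(BJ)/def2-SVP in the gas phase. The figure for the question asked is a barrier of 20.1 kcal/mol above the complex of the two partners, in electronic energy with zero-point energy at M06-2X/def2-TZVP//B3LYP-D3(BJ)/def2-SVP in the gas phase. The blind forecast of 22.0 kcal/mol for the barrier in electronic energy with zero-point energy above the complex of the two partners at M06-2X/def2-TZVP//B3LYP-D3(BJ)/def2-SVP in the gas phase turned out 1.9 kcal/mol too high, which counts as a hit.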